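What can be trusted before any calculation is the drawing, so begin there: `CC(C)O[C:9]1=[CH:7][C@H:6](C)[S:1](=O)(=O)[CH2:4]1>>CC(C)O[C:9](/[CH:7]=[CH:6]/C)=[CH2:4].O=[S:1]=O`. The ring of `CC(C)O[C:9]1=[CH:7][C@H:6](C)[S:1](=O)(=O)[CH2:4]1` has five atoms. C6-S1 breaks and C4-S1 breaks, and the sulfur leaves as `O=S=O`. In the open chain, C6-C7 rises to a double bond, C4-C9 rises to a double bond, and C7-C9 drops to a single bond. C9 carries the isopropoxy group. In `C[C@@H:6]1[CH:7]=[C:9](O[Si](C)(C)C)[CH2:4][S:1]1(=O)=O` the same position carries the trimethylsiloxy group, and the two reactions differ in that group alone. C9 itself loses no bond to sulfur. It is joined to C4, one of the two atoms that do, and C7 stands between C9 and C6, the other.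

What has to be known? Does the swap move the barrier at all? Does it touch the breaking bond next door, the remote one, or both? Does it reach the end of the step?

Energies need a convention: unless something else is named, an energy here is an electronic energy at ωB97M-V/def2-TZVP on geometries from B3LYP-D3(BJ)/def2-SVP in the gas phase and a barrier is counted from the reactant at its lowest located minimum. On the barrier itself, going from the trimethylsiloxy member to the isopropoxy member raises the barrier in electronic energy above the reactant at its lowest located minimum at ωB97M-V/def2-TZVP//B3LYP-D3(BJ)/def2-SVP in the gas phase by 1.8 kcal/mol, from 29.4 kcal/mol to 31.2 kcal/mol.

That pair of numbers leaves the transition states open, and each has to be examined. For that examination, the charges are IAO charges and the bond orders are of Wiberg's kind, in the IAO basis, at B3LYP-D3(BJ)/def2-SVP. Where on the path does each saddle point stand? In the calculation, the transition state is central in both members.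

The bond to ask about now is C4-S1, the breaking bond at the atom next to C9. How does it stand against C6-S1? At the transition state of the trimethylsiloxy member, C6-S1 is further along than C4-S1, and at the transition state of the isopropoxy member, C4-S1 is less advanced than C6-S1. And what sits on the carbon end of that bond? The optimised structures carry a charge of -0.41 e on C4 at the transition state of the trimethylsiloxy member and a charge of -0.43 e on C4 at the transition state of the isopropoxy member.

Then the remote bond and the sulfur: do they tell the members apart? The two members are about the same in the share of its change in bond order that C6-S1 has made, the share of its change in bond order that C4-S1 has made, the charge on C6 and the charge on S1, all at the transition state.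

Does anything separate the members at the end of the step, once `C=C(/C=C/C)OC(C)C` and its partner have parted? The reaction energy in electronic energy between the separate, relaxed molecules of the two sides at ωB97M-V/def2-TZVP//B3LYP-D3(BJ)/def2-SVP in the gas phase for the trimethylsiloxy member, 16.6 kcal/mol, and that for the isopropoxy member, 17.0 kcal/mol, are about the same.

One check remains: how far does the gap in the barriers hang on the method? The barrier in electronic energy above the reactant at its lowest located minimum at B3LYP-D3(BJ)/def2-SVP in the gas phase for the isopropoxy member, 17.5 kcal/mol, is higher than that for the trimethylsiloxy member, 15.1 kcal/mol.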